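In the step `Cl[C:4]#[N+:8][O-:2].C[C:5](C(F)(F)F)=[O:7]>>C[C@@:5]1(C(F)(F)F)[O:2][N:8]=[C:4](Cl)[O:7]1`, a chlorine atom sits on the reacting carbon C4, and a methyl group and a trifluoromethyl group sit on the reacting carbon C5. As drawn, from left to right, this step is a 1,3-dipolar cycloaddition of a nitrile oxide to a carbonyl group. One reactant, `Cl[C:4]#[N+:8][O-:2]`, is the nitrile oxide that carries the chlorine: its reacting chain runs from C4 through N8 to O2, with a carbon-nitrogen triple bond, a positive formal charge on N8 and a negative formal charge on O2. The other reactant, `C[C:5](C(F)(F)F)=[O:7]`, is a ketone, and its carbonyl group is the double bond O7-C5. The product, `C[C@@:5]1(C(F)(F)F)[O:2][N:8]=[C:4](Cl)[O:7]1`, is a neutral five-membered ring made up of C5, O2, N8, C4 and O7. Two bonds are new in it: C4-O7 joins the carbon of the nitrile oxide to the carbonyl oxygen, and O2-C5 joins the oxygen of the nitrile oxide to the carbonyl carbon. O7-C5 drops to a single bond, and C4-N8, drawn triple in the reactant, is drawn double in the product. No bond of the reactants breaks outright, and the formal charges on N8 and O2 are gone from the drawing of the product. C5 is a stereocentre in the product, drawn as one of its two configurations. The class is one in which two molecules become one; the two reaction energies told here are taken between the separate, relaxed molecules of the two sides, as the product side's energy less the reactant side's; geometries, harmonic frequencies and energies are all computed at B3LYP-D3(BJ)/def2-SVP in the gas phase. In electronic energy the reaction energy is -42.1 kcal/mol, with zero-point energy -38.5 kcal/mol: this step's correction comes to +3.6 kcal/mol. Zero-point energy is what vibrations hold even at absolute zero; two molecules end as one, so free motion has turned into further vibrations, and the product side holds more zero-point energy. Across all classes, over 22,029 computed steps in which two molecules become one (none larger than 28 non-hydrogen atoms), the median of the corrections is +4.5 kcal/mol and four in five fall between +3.4 kcal/mol and +5.6 kcal/mol; for a similar step of a class not counted here: add 4.5 kcal/mol to its electronic reaction energy; margin 1.1 kcal/mol. That margin comes from the classes counted, most of them cycloadditions, and holds less often outside them. For the 73 steps counted in this class alone the correction has a median of +3.8 kcal/mol and spans +3.1 kcal/mol to +4.8 kcal/mol in four cases of five; this step's own correction lies inside that range. The class's rule gives a further step's reaction energy with zero-point energy as its electronic reaction energy plus 3.8 kcal/mol, give or take 1.0 kcal/mol, as far as that range reaches from the median; such a margin covers the correction alone and says nothing of how accurate either reaction energy is. On this step the coarser rule gives -37.6 kcal/mol against -38.5 kcal/mol computed: 0.9 kcal/mol apart, inside the coarser rule's margin of 1.1 kcal/mol. By the class's median, -42.1 kcal/mol plus 3.8 kcal/mol, the estimate for this step is -38.3 kcal/mol: a gap of 0.2 kcal/mol to the computed -38.5 kcal/mol, inside the class's margin of 1.0 kcal/mol; the nearer estimate is the class's. This step's electronic reaction energy is better taken from ωB97M-V/def2-TZVP, which on the same geometries gives -50.0 kcal/mol.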